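The bonds to make and break, from `C[C:6]1(C)[S:7][CH:2]=[CH:5][CH:4]=[C:1]1c1c(F)c(F)c(F)c(F)c1F>>C[C:6](C)=[C:1](c1c(F)c(F)c(F)c(F)c1F)/[CH:4]=[CH:5]\[CH:2]=[S:7]`: S7-C6 has to break, and no two atoms that stand apart in the reactant have to be joined. As drawn, from left to right, this step is a six-electron ring opening of a 2H-thiopyran, in which the bond from sulfur to the saturated ring carbon breaks, to an open-chain thiocarbonyl compound with a cis middle double bond. Start with the reactant, a six-membered ring of one sulfur and five carbons. S7 is bonded to C6 and C2 and carries nothing else. C6 is the saturated ring carbon, with two methyl groups on it and a single bond to C1. C1 bears a pentafluorophenyl ring and is double-bonded to C4. C4, C5 and C2 each carry one hydrogen, and C5 is double-bonded to C2. With S7-C6 cut, the bonding along the remaining chain has to be redrawn. S7-C2 rises to a double bond, the thiocarbonyl end of the product. C6-C1 rises to a double bond, and C4-C5 rises to a double bond. C1-C4 drops to a single bond, and C5-C2 drops to a single bond. The open chain `C[C:6](C)=[C:1](/[CH:4]=[CH:5]\[CH:2]=[S:7])c1c(F)c(F)c(F)c(F)c1F` now has sulfur at one end, bonded to C2 alone, and at the other end C6, a carbon with its two methyl groups and a double bond to C1. On geometries from B3LYP-D3(BJ)/def2-SVP throughout: electronic energies in the gas phase, with barriers from the reactant at its lowest located minimum. This step's barrier reads 22.2 kcal/mol at B3LYP-D3(BJ)/def2-SVP and 30.2 kcal/mol at ωB97M-V/def2-TZVP, a move by +8.0 kcal/mol. The moves of 290 steps computed alike in its class have the median +8.0 kcal/mol; eight of ten moves range from +7.2 kcal/mol to +8.5 kcal/mol: this step lies inside that span. An estimate for a next step of the class computed alike: its barrier at B3LYP-D3(BJ)/def2-SVP and the class's median on top, 0.8 kcal/mol either way, for the barrier at ωB97M-V/def2-TZVP; eight of ten or more of the counted steps bear that out. Left as it stands, this step's 22.2 kcal/mol at B3LYP-D3(BJ)/def2-SVP lies 8.0 kcal/mol from its barrier at ωB97M-V/def2-TZVP; the sum comes to 30.2 kcal/mol with the median, 0.0 kcal/mol away: within the allowance. This step is one of the 290 steps counted.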